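`F[C:9]([CH:1]=[CH2:7])=[CH2:6].c1csc([CH:3]=[O:8])c1>>F[C:9]1=[CH:1][CH2:7][C@H:3](c2cccs2)[O:8][CH2:6]1`

`C[C:9]([CH:1]=[CH2:7])=[CH2:6].c1csc([CH:3]=[O:8])c1>>C[C:9]1=[CH:1][CH2:7][C@H:3](c2cccs2)[O:8][CH2:6]1`

Each of the two reactions drawn here, read from left to right, is a hetero-Diels-Alder reaction of a diene with a heterodienophile.

Same in both: the aldehyde, a thiophene ring carrying a formyl group, with C3 as the carbonyl carbon and O8 as its oxygen, and the four-carbon diene chain C6, C9, C1, C7, drawn with a double bond at each end. Note to self on the bonds, for both members: C7-C3 forms and C6-O8 forms, and those are the two new bonds. Nothing breaks outright as drawn. C3-O8 drops to a single bond, C7-C1 drops to a single bond, C9-C6 drops to a single bond, and C1-C9 rises to a double bond. The thiophene ring stays attached to C3 in reactant and product. Now the one change, on C9: the fluoro member has a fluorine atom there, the methyl member a methyl group. C9 takes part in neither new bond. It sits right next to C6, one of the two carbons that bond to the aldehyde, and C1 stands between it and C7, the other. Products: in each member a six-membered ring of O8, C3, C7, C1, C9 and C6, with the thienyl group on the stereocentre C3 and the varied group on the ring alkene carbon C9.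

No lower barrier is named where the two lie within 1.0 kcal/mol; no structure is optimised anew for the other kind of energy: geometries and harmonic frequencies are those of B3LYP-D3(BJ)/def2-SVP; the level and the medium stay the same throughout: B3LYP-D3(BJ)/def2-SVP, in the gas phase; both members' barriers are counted from the separated molecules; for the free energies every molecule counts as an ideal gas at 1 atm and 298.15 K; at the saddle point the two molecules move as one: of two molecules' translation and rotation only one molecule's is left, and the free energy counts that loss where the electronic energy does not.

In electronic energy one finds a barrier of 25.5 kcal/mol for the fluoro member and of 22.7 kcal/mol for the methyl member: the methyl member has the lower barrier, by 2.8 kcal/mol.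

In free energy the barrier is 40.1 kcal/mol for the fluoro member and 37.1 kcal/mol for the methyl member; between the two lies a gap of 3.0 kcal/mol, the methyl member being the lower.

The change from electronic energy to free energy moves the fluoro member's barrier by +14.6 kcal/mol and the methyl member's by +14.4 kcal/mol; with its sign, as the methyl member's barrier less the fluoro member's, the gap reads -2.8 kcal/mol and then -3.0 kcal/mol: a move of 0.2 kcal/mol.

For the 1,481 pairs counted in this class, which 1,344 reactions make up, a barrier's move has a median size of 15.5 kcal/mol, a gap's move one of 0.4 kcal/mol, and eight of ten gaps move by no more than 0.9 kcal/mol; of the 1,091 pairs with a called gap in electronic energy the order is the same in free energy for 1,009, the other way round for 2 and too close to call for 80; the class's count takes in this pair too.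

If a further pair of this class is in question, what the gap is in electronic energy serves as the estimate in free energy, and eight of ten stay within 0.9 kcal/mol of that; a single barrier is another matter: its median move, 15.5 kcal/mol, is at least twice the gap's, 0.4 kcal/mol; how true the harmonic treatment is lies outside these numbers.

This pair's own move of the gap, 0.2 kcal/mol, lies within the 0.9 kcal/mol that covers eight cases of ten; and the order stands: the lower barrier is the methyl member's in electronic energy and in free energy.

How often such an estimate holds was counted on some computed cases of the class; for further cases it may hold less often.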